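A: The bonds at stake are those of `CO[C:6]1=[C:1](Cl)[CH2:4][S:9](=O)(=O)[CH2:7]1>>CO[C:6]([C:1](Cl)=[CH2:4])=[CH2:7].O=[S:9]=O`. C4-S9 and C7-S9 break, C4-C1 and C6-C7 each rise to a double bond, and C1-C6 drops to a single bond.

B: Read the structures for me. What carries what?

A: The reactant is a ring of five atoms. The chlorine stands on C1, the methoxy group on C6, and S9 carries two oxygen atoms and leaves with both of them. As drawn, from left to right, this step is a cheletropic loss of sulfur dioxide from a 3-sulfolene to a diene.

B: What is open, then, is the height of the saddle point. How high is it, and is that height one number or several? Which numbers change when the geometries stay as they are and only the energy is computed another way? And what happens once a solvent surrounds the molecule?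

A: For the height, one convention throughout: barriers are counted from the reactant at its lowest located minimum; unless something else is named they are given in electronic energy, in the gas phase, at ωB97M-V/def2-TZVP//B3LYP-D3(BJ)/def2-SVP. On that footing the calculation finds a 32.1 kcal/mol barrier in electronic energy above the reactant at its lowest located minimum at ωB97M-V/def2-TZVP//B3LYP-D3(BJ)/def2-SVP in the gas phase.

B: That is one number for one saddle point. Hold the geometries and change the method: what comes out?

A: Side by side, on the geometries optimised at B3LYP-D3(BJ)/def2-SVP, the saddle point's and those of the minima on both sides, the barrier in electronic energy above the reactant at its lowest located minimum in the gas phase comes to 19.2 kcal/mol at B3LYP-D3(BJ)/def2-SVP, 23.8 kcal/mol at B3LYP-D3(BJ)/def2-TZVP, 27.2 kcal/mol at ωB97X-D/6-311+G(d,p) and 32.1 kcal/mol at ωB97M-V/def2-TZVP.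

B: Now each of those against the level of the geometry, one at a time.

A: Taking them in turn, in electronic energy in the gas phase, the change from B3LYP-D3(BJ)/def2-SVP to B3LYP-D3(BJ)/def2-TZVP//B3LYP-D3(BJ)/def2-SVP raises the barrier, counted from the reactant at its lowest located minimum, by 4.7 kcal/mol. Next, in electronic energy in the gas phase, the change from B3LYP-D3(BJ)/def2-SVP to ωB97X-D/6-311+G(d,p)//B3LYP-D3(BJ)/def2-SVP raises the barrier, counted from the reactant at its lowest located minimum, by 8.0 kcal/mol.

B: Now the solvents.

A: There are two continuum models for each solvent. With the one solvent, going from the gas phase to a conductor-like polarizable continuum model of acetonitrile at B3LYP-D3(BJ)/def2-SVP, in electronic energy, lowers the barrier, counted from the reactant at its lowest located minimum, by 1.4 kcal/mol. With its second model, going from the gas phase to the SMD (solvation model based on density) continuum model of acetonitrile at B3LYP-D3(BJ)/def2-SVP, in electronic energy, lowers the barrier, counted from the reactant at its lowest located minimum, by 1.5 kcal/mol.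

B: And the other solvent?

A: Here, going from the gas phase to a conductor-like polarizable continuum model of toluene at B3LYP-D3(BJ)/def2-SVP, in electronic energy, moves the barrier, counted from the reactant at its lowest located minimum, by 0.6 kcal/mol, which counts as about the same. Its second model has it that going from the gas phase to the SMD (solvation model based on density) continuum model of toluene at B3LYP-D3(BJ)/def2-SVP, in electronic energy, moves the barrier, counted from the reactant at its lowest located minimum, by 0.5 kcal/mol, which counts as about the same.

B: Last, where does the step lead?

A: It ends in `C=C(Cl)C(=C)OC` and `O=S=O`, with a reaction energy in electronic energy between the minima at the two ends of the path at B3LYP-D3(BJ)/def2-SVP in the gas phase that comes to -4.4 kcal/mol. Beside that stands a reaction energy in electronic energy between the minima at the two ends of the path at ωB97M-V/def2-TZVP//B3LYP-D3(BJ)/def2-SVP in the gas phase that comes to 9.4 kcal/mol.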